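The acetoxy member: `O=C1CC[N+:7](=[CH2:2])[N-:3]1.CC(=O)O[CH:1]=[CH2:5]>>CC(=O)O[C@@H:1]1[N:3]2C(=O)CC[N:7]2[CH2:2][CH2:5]1`

The methoxycarbonyl member: `O=C1CC[N+:7](=[CH2:2])[N-:3]1.COC(=O)[CH:1]=[CH2:5]>>COC(=O)[C@@H:1]1[N:3]2C(=O)CC[N:7]2[CH2:2][CH2:5]1`

The pair shown is made of two reactions of a single class: from left to right as drawn, a 1,3-dipolar cycloaddition of an azomethine imine to an alkene each time.

One change separates the two drawings: the group on C1 of the alkene is acetoxy in the acetoxy member and methoxycarbonyl in the methoxycarbonyl member. Acetoxy is attached to C1 through its single-bonded oxygen, methoxycarbonyl through its carbonyl carbon. Left-hand side, both members: that alkene, with C5 as its methylene end, plus the azomethine imine. In the azomethine imine, the methylene carbon C2 is double-bonded to the positively charged N7, and N7 is bonded to the negatively charged N3, which also carries the ring carbonyl. Right-hand side, both members: one neutral bicyclic molecule, two five-membered rings sharing a nitrogen-nitrogen bond. The new ring runs through C1, C5, C2, N7 and N3. Two bonds form: C2-C5 and N3-C1. C2-N7 drops to a single bond, and so does C5-C1. The formal charges on N3 and N7 are gone. Where the group stands: on the left on C1 as an alkene carbon, on the right on C1 as a ring carbon bonded to N3 and C5. On both sides it stands directly on an atom whose bonds change.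

Either member's reaction energy is a difference between the separate, relaxed molecules of the two sides: right-hand side less left-hand side; which member has the lower, that is the more negative, reaction energy is said only for differences above 1.0 kcal/mol; neither the kind of energy nor the level changes: each number is an electronic reaction energy at B3LYP-D3(BJ)/def2-SVP; the four numbers rest on the structures optimised in the gas phase.

Taken in the gas phase, the reaction energy is -45.4 kcal/mol in the acetoxy member's case and -41.8 kcal/mol in the methoxycarbonyl member's: a difference of 3.6 kcal/mol, and the acetoxy member lies lower.

For the reaction energy in a conductor-like polarizable continuum model of toluene the calculation returns -41.7 kcal/mol for the acetoxy member and -38.2 kcal/mol for the methoxycarbonyl member; the acetoxy member's reaction energy is the lower of the two, by 3.5 kcal/mol.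

Run the methoxycarbonyl member's reaction forwards and the acetoxy member's backwards, on paper: the energy of that exchange is the methoxycarbonyl member's reaction energy less the acetoxy member's.

The acetoxy member's reaction energy shifts by +3.7 kcal/mol between the gas phase and the conductor-like model of toluene; the methoxycarbonyl member's shifts by +3.6 kcal/mol; with its sign, the difference is +3.6 kcal/mol before and +3.5 kcal/mol after the change, 0.1 kcal/mol apart.

Within the class (113 counted pairs from 146 reactions), the median sizes are 2.3 kcal/mol for the shift of a reaction energy and 0.5 kcal/mol for the change of a difference; in eight pairs out of ten the change stays at 0.8 kcal/mol or less; ranking is possible in the gas phase for 82 pairs: in the conductor-like model of toluene the ranking comes out the same in 75, opposite in none, too close to call in 7; this pair is part of that count.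

Looking ahead to the next pair of this class, the difference in the conductor-like model of toluene can be put equal to the one in the gas phase, a rule that is off by 0.8 kcal/mol or less eight times out of ten; the ranking is kept in 75 of 82 ranked pairs; for a single reaction energy the median shift is 2.3 kcal/mol, two times the difference's 0.5 kcal/mol or more; the accuracy of the continuum model is not what these counts test.

Carried over unchanged, this pair's difference would be off by 0.1 kcal/mol, within the 0.8 kcal/mol allowed; the acetoxy member stays the lower member, in the gas phase and in the conductor-like model of toluene.

How often such an estimate holds was counted on some computed cases of the class; for further cases it may hold less often.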